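The forecaster saw the two structures and the list of changing bonds, along with the level of theory and the medium, and it saw no number of the calculation. The reaction as drawn is `[H]/[N:1]=[CH:5]/C(C)(C)C.C=[CH2:2]>>C=[CH:2][CH:5](C(C)(C)C)[NH2:1]`. Partner A is `C=[CH2:2]`, which bears C2 and H2, and partner B is `[H]/[N:1]=[CH:5]/C(C)(C)C`, which bears N1 and C5. Read from the drawing, C5 and C2 are joined by a new bond, H2 leaves C2 and ends on N1, and C5-N1 drops to a single bond. The hydrogen departs from the same carbon that takes up the new bond to C5, and the reacting atoms form a ring of four atoms at the transition state.

The forecaster reasoned that this would be a four-centre transfer and not an ene-type process. It reasoned that such a step would suffer from poor orbital overlap, since H2 would have to travel from C2 to N1 while C5 and C2 approach. The forecaster expected no allylic relaxation to help the step. Vinylic carbon-hydrogen bonds should be strong, and partner A should offer no substituent to polarize or weaken H2-C2. The forecaster judged that the tert-butyl group on C5 would neither sharpen the electrophilic character of that carbon nor help the approach of partner A. N1 should be a reasonable acceptor of the hydrogen, but the forecaster expected no further push from either side. The forecaster concluded that these points would decide the height of the barrier, and it reasoned that a thermal reaction would not cross it. The forecaster pictured C5-C2 as partially formed at the transition state, and it pictured H2-C2 as stretched with H2 leaning toward N1. The forecaster reasoned that bond breaking and bond forming would both be incomplete, and it concluded that the transition state would lie in the middle of the path.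

The energies come in here. What follows is electronic energy at ωB97M-V/def2-TZVP on geometries from B3LYP-D3(BJ)/def2-SVP in the gas phase wherever nothing else is named, with each barrier counted from the complex of the two partners. One figure for the climb is an 81.2 kcal/mol barrier in electronic energy above the separated molecules at B3LYP-D3(BJ)/def2-SVP in the gas phase. The climb itself comes out as an 86.9 kcal/mol barrier in electronic energy above the complex of the two partners at ωB97M-V/def2-TZVP//B3LYP-D3(BJ)/def2-SVP in the gas phase. The blind forecast of 60.0 kcal/mol for the barrier in electronic energy above the complex of the two partners at ωB97M-V/def2-TZVP//B3LYP-D3(BJ)/def2-SVP in the gas phase came out 26.9 kcal/mol too low. Next comes a reaction energy in electronic energy between the minima at the two ends of the path at ωB97M-V/def2-TZVP//B3LYP-D3(BJ)/def2-SVP in the gas phase that comes to -16.7 kcal/mol.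

Which partner deforms more on the way up? The electronic distortion energy of partner B at B3LYP-D3(BJ)/def2-SVP in the gas phase, 16.4 kcal/mol, is smaller than that of partner A, 37.8 kcal/mol. The same structure carries an electronic interaction energy of 26.9 kcal/mol between the two distorted partners at the transition state at B3LYP-D3(BJ)/def2-SVP in the gas phase. The frontier orbitals of the two partners offer two routes for electrons. The gap from the HOMO of partner A to the LUMO of partner B at B3LYP-D3(BJ)/def2-SVP, 7.5 eV, is larger than the gap from the HOMO of partner B to the LUMO of partner A at B3LYP-D3(BJ)/def2-SVP, 7.2 eV.

The geometry of the new carbon-carbon contact comes next. The path ends with C5-C2 measuring 1.52 Å at the product end of the path and passes through C5-C2 measuring 2.08 Å at the transition state. The forecast of 2.05 Å for C5-C2 came out 0.03 Å too short, which counts as a hit. For the bond that H2 leaves, the path opens with H2-C2 measuring 1.09 Å at the reactant end of the path and reaches H2-C2 measuring 1.42 Å at the transition state. The forecast of 1.45 Å for H2-C2 came out 0.03 Å too long, which counts as a hit. For the bond that H2 makes, the same path gives H2-N1 measuring 1.39 Å and H2-N1 measuring 1.02 Å at the product end of the path.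

How does the charge move, and how far have the bonds come? By bond order is meant the Wiberg bond order in the IAO basis, by charge the IAO charge, at B3LYP-D3(BJ)/def2-SVP. Partner A has given up 0.12 e of charge at the transition state, and partner B has taken up 0.12 e of charge at the transition state. On N1 the path opens with N1 with a charge of -0.43 e at the reactant end of the path and reaches N1 with a charge of -0.66 e at the transition state. On the migrating hydrogen, the same comparison gives H2 with a charge of 0.13 e at the reactant end of the path and H2 with a charge of 0.33 e at the transition state. The calculation assigns C5-C2 with a bond order of 0.36, H2-N1 with a bond order of 0.27 and H2-C2 with a bond order of 0.27. Alongside these stands C5-N1 with a bond order of 1.19. In terms of progress, C5-C2 has made 36% of its change in bond order, H2-N1 has made 30% of its change in bond order, and H2-C2 has made 72% of its change in bond order. On average the three forming and breaking bonds stand at 46% of their change in bond order. The blind forecast that the transition state would be central holds: the transition state is central.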